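`C=[CH:4][N:7](N)[C:2](C)=[O:1]`

As drawn, N7 of `C=[CH:4][N:7](N)[C:2](C)=[O:1]` carries three groups: a vinyl group attached through C4, an amino group, and an acetyl group attached through C2, whose carbonyl oxygen is O1. The drawn product is `C=[CH:4][O:1]/[C:2](C)=[N:7]/N`. The class of this step gathers steps that start from one molecule, drawn from two public data sets and recomputed at one level, in each of which, as here, a carbon-oxygen bond forms, a carbon-nitrogen bond breaks, a carbon-nitrogen single bond becomes a double bond and a carbon-oxygen double bond becomes a single bond. Of a structure only the changing bonds, and which of them have an atom in common, decide on membership; 10 non-hydrogen atoms is the largest member's size. The reactant is a hydrazide: N7 is an amide nitrogen that is also bonded to a second nitrogen, and C2 bears a methyl group beside its double bond to O1. C4 is the inner carbon of the vinyl group; it carries one hydrogen and is doubly bonded to a terminal methylene carbon. C4-O1 forms and N7-C4 breaks, which transfers the vinyl group from N7 to O1. N7-C2 rises to a double bond, and C2-O1 drops to a single bond. At the saddle point C4, N7, C2 and O1 form a ring of four atoms. New in the product are the C4-O1 bond, which makes O1 a bridge between C4 and C2, and the N7-C2 double bond, which gives N7 the amino group as its one single-bonded neighbour and C2 the methyl group and O1 as its two.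

In this class one molecule passes through the saddle point; level, geometries and harmonic frequencies: B3LYP-D3(BJ)/def2-SVP, gas phase; both barriers count from the minimum at the reactant end of the path. The zero-point energy is the vibrational energy left at absolute zero; the saddle point's share less the starting point's is added to the electronic barrier. This step's barrier is 62.0 kcal/mol in electronic energy and 59.8 kcal/mol with zero-point energy: a correction of -2.2 kcal/mol. Four in five of 111 counted steps of the class show a correction from -2.8 kcal/mol to -1.6 kcal/mol, median -2.5 kcal/mol; this step's correction lies inside that range. To estimate a further step of this class, take 2.5 kcal/mol off its electronic barrier and expect to be within 0.9 kcal/mol, as for at least four in five counted steps. The rule's answer for this step is 59.5 kcal/mol, the calculated barrier 59.8 kcal/mol; they part by 0.3 kcal/mol: inside the margin.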